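The pyrone ring of `O=c1o[cH:8][c:4](-c2ccccc2)[cH:5][cH:1]1` has its ring oxygen on C8, the carbonyl carbon on C1 and a phenyl group on C4, while C5 bears only hydrogen. In `Cl[C:2]#[CH:3]`, chlorine sits on C2 and hydrogen on C3. The step as drawn is `O=c1o[cH:8][c:4](-c2ccccc2)[cH:5][cH:1]1.Cl[C:2]#[CH:3]>>O=C1O[C@H:8]2[C:4](c3ccccc3)=[CH:5][C@@H:1]1[C:2](Cl)=[CH:3]2`. The step drawn here, read from left to right, is a Diels-Alder reaction of a 2-pyrone with an alkyne. C1-C2 forms, C8-C3 forms, and C2-C3 drops to a double bond. C5-C4 rises to a double bond, and C1-C5 and C4-C8 drop to single bonds.

The forecaster reasoned that the reaction would have to pay for disturbing the delocalised pyrone ring and for bending the linear alkyne. The forecaster judged alkynes to be poorer partners than alkenes. The forecaster thought that the push of the ring oxygen and the pull of the chlorine would only partly compensate. It expected a barrier clearly above that of a simple diene with an activated alkene. As for the overall energy, the forecaster reasoned that two new carbon-carbon single bonds and the change of a triple bond into a double bond should make the step downhill. It expected the lost stabilisation of the pyrone ring, the cost of the new bicyclic skeleton and the supposedly lost conjugation of the phenyl group to take back part of that gain, but this last premise was mistaken, as the phenyl group stays conjugated with the C5-C4 double bond in the product.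

What follows is electronic energy at ωB97M-V/def2-TZVP on geometries from B3LYP-D3(BJ)/def2-SVP in the gas phase wherever nothing else is named, with each barrier counted from the separated molecules. The climb to the saddle point comes out as a barrier in electronic energy above the separated molecules at ωB97M-V/def2-TZVP//B3LYP-D3(BJ)/def2-SVP in the gas phase that comes to 22.4 kcal/mol. The blind forecast of 28.0 kcal/mol for the barrier in electronic energy above the separated molecules at ωB97M-V/def2-TZVP//B3LYP-D3(BJ)/def2-SVP in the gas phase was 5.6 kcal/mol too high.

Next in the series of energies comes a barrier in electronic energy with zero-point energy above the separated molecules at ωB97M-V/def2-TZVP//B3LYP-D3(BJ)/def2-SVP in the gas phase that comes to 22.9 kcal/mol. Thermal terms then give a barrier in enthalpy above the separated molecules at ωB97M-V/def2-TZVP//B3LYP-D3(BJ)/def2-SVP in the gas phase that comes to 22.3 kcal/mol. The free energy of activation is the free-energy difference between the saddle point and the starting state, the quantity that enters the rate constant of a step. The harmonic treatment gives a barrier in free energy (harmonic, 1 atm) above the separated molecules at ωB97M-V/def2-TZVP//B3LYP-D3(BJ)/def2-SVP in the gas phase that comes to 34.2 kcal/mol. The treatment of the low modes gives a barrier in free energy (low modes after Grimme, 1 atm) above the separated molecules at ωB97M-V/def2-TZVP//B3LYP-D3(BJ)/def2-SVP in the gas phase that comes to 34.7 kcal/mol. A change of standard state gives a barrier in free energy (harmonic, 1 M) above the separated molecules at ωB97M-V/def2-TZVP//B3LYP-D3(BJ)/def2-SVP in the gas phase that comes to 32.3 kcal/mol. With the low modes treated in the same way, the calculation has a barrier in free energy (low modes after Grimme, 1 M) above the separated molecules at ωB97M-V/def2-TZVP//B3LYP-D3(BJ)/def2-SVP in the gas phase that comes to 32.8 kcal/mol.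

The count can also start elsewhere, at the minimum that the two molecules form on meeting. From that zero, the saddle point stands at a barrier in electronic energy above the complex of the two partners at ωB97M-V/def2-TZVP//B3LYP-D3(BJ)/def2-SVP in the gas phase that comes to 26.6 kcal/mol. The same zero yields a barrier in free energy (low modes after Grimme, 1 atm) above the complex of the two partners at ωB97M-V/def2-TZVP//B3LYP-D3(BJ)/def2-SVP in the gas phase that comes to 28.2 kcal/mol.

The path ends in the bridged product. The step has a reaction energy of -43.3 kcal/mol in electronic energy between the minima at the two ends of the path at ωB97M-V/def2-TZVP//B3LYP-D3(BJ)/def2-SVP in the gas phase. It also has a reaction energy of -47.5 kcal/mol in electronic energy between the separate, relaxed molecules of the two sides at ωB97M-V/def2-TZVP//B3LYP-D3(BJ)/def2-SVP in the gas phase. The blind forecast of -26.0 kcal/mol for the reaction energy in electronic energy between the separate, relaxed molecules of the two sides at ωB97M-V/def2-TZVP//B3LYP-D3(BJ)/def2-SVP in the gas phase was 21.5 kcal/mol too high.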